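Look at the reactant, `C/[C:5](=[N:6]\c1ccc(F)cc1)[O:4][c:8]1ccccc1`. C5 carries a methyl group, a double bond to N6 and a single bond to O4. N6 carries a fluorophenyl ring. O4 carries a plain phenyl ring, joined through its ring carbon C8. Here is the whole step as drawn: `C/[C:5](=[N:6]\c1ccc(F)cc1)[O:4][c:8]1ccccc1>>C[C:5]([N:6](c1ccc(F)cc1)[c:8]1ccccc1)=[O:4]`. As drawn, from left to right, this step is a Chapman rearrangement. On the right, the phenyl ring sits on N6, and O4 is bound to C5 alone. In the drawing, C8-N6 forms and C8-O4 breaks. O4-C5 rises to a double bond, and C5-N6 drops to a single bond.

From the structures alone, what should happen? One would expect the lone pair of N6 to attack C8. The forecaster reasoned that negative charge would build up on the phenoxy ring. It argued that this ring had no electron-withdrawing substituent to stabilise that charge. The forecaster thought the cycle of C5, N6, C8 and O4 would give the lone pair a poor trajectory onto C8. It reasoned that the fluorophenyl group would dampen the nucleophilicity of N6. The forecaster concluded that the step would be costly.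

And the sequence of events? The forecaster reasoned that C8-N6 would run ahead of C8-O4, since the attack should create the charge pattern that weakens C8-O4. The forecaster judged that the transition state would be central, with both bonds partly changed. The forecaster expected no stable intermediate on an unactivated ring, and it concluded that the path would run in one stage through one transition state.

Now turn to the calculation and walk the path from the reactant end. Unless something else is named, an energy here is an electronic energy at B3LYP-D3(BJ)/def2-SVP in the gas phase, and a barrier is counted from the minimum at the reactant end of the path. By bond order is meant the Wiberg bond order in the IAO basis. Watch C8 and its two partners, N6 and O4: at 1% of the stretch of the path in which the bonds change the electronic energy at B3LYP-D3(BJ)/def2-SVP in the gas phase is 20.3 kcal/mol above the minimum at the reactant end of the path, with C8-N6 at 2.22 Å (bond order 0.06), C8-O4 at 1.44 Å (0.92).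

Where does the transition state lie? The transition state lies at 43% of the stretch of the path in which the bonds change. The blind forecast that the transition state would be central holds: judged by how far the bond changes have come, the transition state is central.

How high does the path stand there? The climb comes out as a barrier in electronic energy above the minimum at the reactant end of the path at B3LYP-D3(BJ)/def2-SVP in the gas phase that comes to 41.8 kcal/mol. Beside it stands a barrier in electronic energy above the minimum at the reactant end of the path at ωB97M-V/def2-TZVP//B3LYP-D3(BJ)/def2-SVP in the gas phase that comes to 43.1 kcal/mol. The blind forecast of 38.0 kcal/mol for the barrier in electronic energy above the minimum at the reactant end of the path at B3LYP-D3(BJ)/def2-SVP in the gas phase came out 3.8 kcal/mol too low.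

Now look at each of the two drawn bonds in turn. C8-N6 reaches half of its change at 45% of the stretch of the path in which the bonds change. C8-O4 reaches half of its change at 46% of that stretch. The blind forecast that C8-N6 would change before C8-O4 along the path stays open: the calculation does not settle it. For the shape of the path as a whole, the forecast that the path would run in one stage holds: along the path the bonds change in one stage.

Go on along the path and look at C8-N6 and C8-O4 once more: at 77% of the stretch of the path in which the bonds change the electronic energy at B3LYP-D3(BJ)/def2-SVP in the gas phase is 19.1 kcal/mol above the minimum at the reactant end of the path, with C8-N6 at 1.60 Å (bond order 0.87), C8-O4 at 2.10 Å (0.11). The point at 77% of that stretch is not the path's end: its energy stands 35.1 kcal/mol above the minimum at the product end of the path. The calculation gives a reaction energy in electronic energy between the minima at the two ends of the path at B3LYP-D3(BJ)/def2-SVP in the gas phase that comes to -16.0 kcal/mol.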